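`[CH3:1][OH:8].Fc1ccc([C:4](C2CC2)=[O:2])cc1`

Start with what you can read off the drawing. C4 is a carbonyl carbon, double-bonded to O2, and it carries a cyclopropyl ring and a benzene ring with a fluorine para to C4. The other molecule is methanol: C1 bears three hydrogens, among them H1, and the oxygen O8, which in turn carries H8. Here is the step as drawn: `[CH3:1][OH:8].Fc1ccc([C:4](C2CC2)=[O:2])cc1>>[CH2:1]=[O:8].Fc1ccc([C@H:4](C2CC2)[OH:2])cc1`. The step drawn here, read from left to right, is an uncatalysed transfer of two hydrogens from an alcohol to a carbonyl group.

Which bonds must change? H1-C1 and O8-H8 break, while H1-C4 and H8-O2 form. C1-O8 rises to a double bond, and C4-O2 drops to a single bond.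

How hard should that be, judging from the structures alone? The forecaster reasoned that a double transfer with no metal or acid present would be difficult. It thought the hydrogen passing between C1 and C4 would be poorly aligned for overlap. The forecaster expected charge separation at the transition state with no partner to stabilise it. The aryl ring and the cyclopropyl group should help only a little.

And the energy balance? The forecaster argued that oxidising the alcohol would cost more than reducing the ketone gives back. It reasoned that the ketone would lose the stabilisation drawn from its two ring substituents. The step as a whole should therefore be uphill.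

Now you can turn to the calculation. Barriers are counted from the separated molecules; unless something else is named they are given in electronic energy, in the gas phase, at ωB97M-V/def2-TZVP//B3LYP-D3(BJ)/def2-SVP. For this saddle point the calculation arrives at a barrier in electronic energy above the separated molecules at ωB97M-V/def2-TZVP//B3LYP-D3(BJ)/def2-SVP in the gas phase that comes to 34.5 kcal/mol. On the height of the climb, the blind forecast of 45.0 kcal/mol for the barrier in electronic energy above the separated molecules at ωB97M-V/def2-TZVP//B3LYP-D3(BJ)/def2-SVP in the gas phase came out 10.5 kcal/mol too high.

What happens if you keep the geometries and change only the method? With the saddle point and the minima on both sides kept as optimised at B3LYP-D3(BJ)/def2-SVP, the barrier in electronic energy above the separated molecules in the gas phase comes to 25.7 kcal/mol at B3LYP-D3(BJ)/def2-SVP, 32.7 kcal/mol at M06-2X/6-31G(d), 27.9 kcal/mol at PBE0-D3(BJ)/def2-TZVP, 29.2 kcal/mol at ωB97X-D/def2-SVP and 34.5 kcal/mol at ωB97M-V/def2-TZVP. Now take each method against the one that supplied the geometries. Set against B3LYP-D3(BJ)/def2-SVP, PBE0-D3(BJ)/def2-TZVP//B3LYP-D3(BJ)/def2-SVP raises the barrier, counted from the separated molecules, by 2.2 kcal/mol, both in electronic energy in the gas phase. Next, set against B3LYP-D3(BJ)/def2-SVP, ωB97X-D/def2-SVP//B3LYP-D3(BJ)/def2-SVP raises the barrier, counted from the separated molecules, by 3.5 kcal/mol, both in electronic energy in the gas phase. Finally, set against B3LYP-D3(BJ)/def2-SVP, M06-2X/6-31G(d)//B3LYP-D3(BJ)/def2-SVP raises the barrier, counted from the separated molecules, by 7.0 kcal/mol, both in electronic energy in the gas phase.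

Where does the step lead? The step has a 14.4 kcal/mol reaction energy in electronic energy between the minima at the two ends of the path at ωB97M-V/def2-TZVP//B3LYP-D3(BJ)/def2-SVP in the gas phase. The path also has a 17.1 kcal/mol reaction energy in electronic energy between the minima at the two ends of the path at B3LYP-D3(BJ)/def2-SVP in the gas phase. The molecules have a 12.5 kcal/mol reaction energy in electronic energy between the separate, relaxed molecules of the two sides at ωB97M-V/def2-TZVP//B3LYP-D3(BJ)/def2-SVP in the gas phase. The blind forecast of 10.0 kcal/mol for the reaction energy in electronic energy between the separate, relaxed molecules of the two sides at ωB97M-V/def2-TZVP//B3LYP-D3(BJ)/def2-SVP in the gas phase came out 2.5 kcal/mol too low.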